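Drawing first: `CC[N:2]=[N+:9]=[N-:8].O=[N+]([O-])c1cccc([C:1]#[CH:6])c1>>CC[n:2]1[n:9][n:8][cH:6][c:1]1-c1cccc([N+](=O)[O-])c1`. The ethyl group sits on N2, one end of the azide chain N2, N9, N8, and N8 is the bare end. C1 and C6 are joined by a triple bond. C1 carries the aryl ring, C6 carries only its hydrogen, and the aryl ring has a nitro group meta to the alkyne. Two bonds form, N2-C1 and N8-C6. In the product, the ethyl group on N2 and the aryl ring on C1 sit on neighbouring ring atoms. The ring of the product has five atoms.

The step drawn here, read from left to right, is a 1,3-dipolar cycloaddition of an azide to an alkyne.

The forecaster reasoned that an uncatalysed addition of an alkyl azide to a terminal alkyne should be slow. The forecaster thought the nitro group should lower the alkyne's orbital energies and trim the barrier a little. The forecaster judged that the aryl group beside the ethyl group at the forming N2-C1 bond should push the barrier up, and that pairing N8 with C6 should do the same. For the energy of the whole step, the forecaster expected a large release from trading the pi systems for two new sigma bonds and a triazole ring. It reasoned that conjugation with the nitrophenyl group should add a little and that the neighbouring ethyl and aryl groups should take some back.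

So how high is the barrier, and which number is meant by that? Convention first: unless something else is named, an energy here is an electronic energy at ωB97M-V/def2-TZVP on geometries from B3LYP-D3(BJ)/def2-SVP in the gas phase and a barrier is counted from the separated molecules. The climb comes to a 17.8 kcal/mol barrier at ωB97M-V/def2-TZVP//B3LYP-D3(BJ)/def2-SVP in the gas phase, in electronic energy, above the separated molecules. On the height of this climb, the blind forecast of 25.0 kcal/mol for the barrier in electronic energy above the separated molecules at ωB97M-V/def2-TZVP//B3LYP-D3(BJ)/def2-SVP in the gas phase turned out 7.2 kcal/mol too high.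

Now the kind of energy, same saddle point throughout. Next in line is an 18.4 kcal/mol barrier at ωB97M-V/def2-TZVP//B3LYP-D3(BJ)/def2-SVP in the gas phase, in electronic energy with zero-point energy, above the separated molecules. Then comes an 18.1 kcal/mol barrier at ωB97M-V/def2-TZVP//B3LYP-D3(BJ)/def2-SVP in the gas phase, in enthalpy, above the separated molecules. Free energy enters with a 30.5 kcal/mol barrier at ωB97M-V/def2-TZVP//B3LYP-D3(BJ)/def2-SVP in the gas phase, in free energy (harmonic, 1 atm), above the separated molecules. The low-mode treatment gives a 31.8 kcal/mol barrier at ωB97M-V/def2-TZVP//B3LYP-D3(BJ)/def2-SVP in the gas phase, in free energy (low modes after Grimme, 1 atm), above the separated molecules. The standard state of a free energy for dissolved molecules is the reference concentration of each species, here a fixed molarity. On that scale the harmonic treatment gives a 28.6 kcal/mol barrier at ωB97M-V/def2-TZVP//B3LYP-D3(BJ)/def2-SVP in the gas phase, in free energy (harmonic, 1 M), above the separated molecules. The low-mode treatment there gives a 29.9 kcal/mol barrier at ωB97M-V/def2-TZVP//B3LYP-D3(BJ)/def2-SVP in the gas phase, in free energy (low modes after Grimme, 1 M), above the separated molecules.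

Now the level of theory, with the geometries kept. On the geometries optimised at B3LYP-D3(BJ)/def2-SVP, the saddle point's and those of the minima on both sides, the barrier in electronic energy above the separated molecules in the gas phase comes to 12.3 kcal/mol at B3LYP-D3(BJ)/def2-SVP, 20.4 kcal/mol at M06-2X/def2-TZVP, 11.8 kcal/mol at PBE0-D3(BJ)/def2-SVP, 17.4 kcal/mol at ωB97X-D/6-311+G(d,p) and 17.8 kcal/mol at ωB97M-V/def2-TZVP. Taking the shifts one functional at a time, set against B3LYP-D3(BJ)/def2-SVP, M06-2X/def2-TZVP//B3LYP-D3(BJ)/def2-SVP raises the barrier, counted from the separated molecules, by 8.1 kcal/mol; both barriers are in electronic energy in the gas phase. Next, set against B3LYP-D3(BJ)/def2-SVP, ωB97X-D/6-311+G(d,p)//B3LYP-D3(BJ)/def2-SVP raises the barrier, counted from the separated molecules, by 5.1 kcal/mol; both barriers are in electronic energy in the gas phase. Then, set against B3LYP-D3(BJ)/def2-SVP, PBE0-D3(BJ)/def2-SVP//B3LYP-D3(BJ)/def2-SVP moves the barrier, counted from the separated molecules, by 0.5 kcal/mol: the two values count as about the same; both barriers are in electronic energy in the gas phase.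

Last question: where does the step lead? The step has a reaction energy of -69.2 kcal/mol at ωB97M-V/def2-TZVP//B3LYP-D3(BJ)/def2-SVP in the gas phase, in electronic energy, between the minima at the two ends of the path. It also has a reaction energy of -74.6 kcal/mol at ωB97M-V/def2-TZVP//B3LYP-D3(BJ)/def2-SVP in the gas phase, in electronic energy, between the separate, relaxed molecules of the two sides. The geometry's own level gives a reaction energy of -67.0 kcal/mol at B3LYP-D3(BJ)/def2-SVP in the gas phase, in electronic energy, between the minima at the two ends of the path. The blind forecast of -60.0 kcal/mol for the reaction energy in electronic energy between the separate, relaxed molecules of the two sides at ωB97M-V/def2-TZVP//B3LYP-D3(BJ)/def2-SVP in the gas phase turned out 14.6 kcal/mol too high.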